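Let us read the bonds that change straight off the drawing: `C=[C:2](/[N:1]=[N:7]/C)[C:5](C)=O>>C=[C-:2]/[N+:1](=[N:7]/C)[C:5](C)=O`. We have an azo compound with a methyl group on one nitrogen and a vinyl carbon on the other; that same vinyl carbon holds an acetyl group and a terminal methylene. On the right the acetyl group sits on nitrogen, with a formal plus there and a formal minus on the carbon it left. C5-N1 forms and C5-C2 breaks.

Reactant end of the path, transition state, product end: in that order, the labelled atoms' IAO charges, at B3LYP-D3(BJ)/def2-SVP, in e: C2 0.06, 0.00, -0.11; C5 0.36, 0.38, 0.44; N1 -0.14, 0.03, 0.11; N7 -0.11, -0.18, -0.25.

N1 is the azo nitrogen bonded to the vinyl carbon, the one drawn with the formal positive charge in the product, and the largest shift toward positive charge among the labelled atoms on the way to the transition state is N1's: 0.17 e. Of the whole shift in charge on the labelled atoms about half lies before the transition state.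

The Wiberg bond orders (IAO basis, at B3LYP-D3(BJ)/def2-SVP) of the bonds that change, again at the reactant end of the path, the transition state and the product end: C5-N1 0.01, 0.59, 0.82; C5-C2 0.98, 0.41, 0.05; N1-N7 1.87, 1.56, 1.44.

Over the bonds that form or break (C5-N1 and C5-C2), and not over those that only change their order, the synchronicity at the transition state comes to 0.92; at 1 all of them would have gone through the same share of their change in bond order. C5 is the carbonyl carbon of the acetyl group, with its methyl and its oxygen kept on both sides of the arrow, and C2 is the vinyl carbon it starts on. In the mode that belongs to the single imaginary frequency of 390i cm-1 at the transition state, C5-C2 has the largest share of the stretching of the two forming and breaking bonds: 66%.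

At N1 two of the changing bonds end, the new one to the acetyl carbon and the double bond to the methyl-bearing nitrogen N7. The Wiberg orders of an atom's own changing bonds, summed at the reactant end of the path, then at the transition state, then at the product end: N1 (C5-N1 and N1-N7): 1.88, 2.15, 2.26, with a value at the transition state that is neither its lowest nor its highest by as much as 0.10.

For this walk of the acetyl group from carbon to the neighbouring nitrogen, the calculation gives a barrier of 62.2 kcal/mol in electronic energy above the minimum at the reactant end of the path at ωB97M-V/def2-TZVP//B3LYP-D3(BJ)/def2-SVP in the gas phase.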